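`C[C:6](=O)[N:8](C)/[C:7](C)=[N:3]/c1cccc(C#N)c1`

Notes to self: structures first. C6 is the carbonyl carbon of an acetyl group and sits on N8. N8 also carries a methyl group and is bonded to C7. C7 carries a methyl group of its own and is double-bonded to N3. N3 bears an aryl ring with a cyano group in the meta position.

The reaction as drawn: `C[C:6](=O)[N:8](C)/[C:7](C)=[N:3]/c1cccc(C#N)c1>>C[C:6](=O)[N:3](c1cccc(C#N)c1)/[C:7](C)=[N:8]/C`.

As drawn, from left to right, this step is a 1,3-shift of an acyl group between the two nitrogens of an amidine.

C6-N3 forms and C6-N8 breaks, while N8-C7 rises to a double bond and C7-N3 drops to a single bond.

From these structures one would expect the lone pair of N3 to swing toward C6 as the bond from C6 to N8 loosens. The forecaster pictured a tight cyclic arrangement at the saddle point, with C6 going through a tetrahedral-like geometry. It reasoned that such a tight ring would be costly. The forecaster judged N3 a weak nucleophile, because the aryl ring with its cyano group should draw electron density away. N3 was thought to be held back as well by already being an imine nitrogen. The forecaster concluded that all of this should push the barrier upward.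

For the reaction energy, the forecaster reasoned that the acetyl group should be better stabilised on the more donating N8 than on N3. It also expected the aryl ring to lose its conjugation with the carbon-nitrogen double bond, since the ring would probably twist in the product. A methyl group on the imine nitrogen was expected to bring only a small gain. The forecaster concluded that the product should lie above the reactant.

Now the numbers. What follows is electronic energy at ωB97M-V/def2-TZVP on geometries from B3LYP-D3(BJ)/def2-SVP in the gas phase wherever nothing else is named, with each barrier counted from the reactant at its lowest located minimum.

The calculation gives a 31.8 kcal/mol barrier in electronic energy above the reactant at its lowest located minimum at ωB97M-V/def2-TZVP//B3LYP-D3(BJ)/def2-SVP in the gas phase.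

The blind forecast of 32.0 kcal/mol for the barrier in electronic energy above the reactant at its lowest located minimum at ωB97M-V/def2-TZVP//B3LYP-D3(BJ)/def2-SVP in the gas phase was 0.2 kcal/mol too high, which counts as a hit.

With zero-point energy included, the climb is a 30.0 kcal/mol barrier in electronic energy with zero-point energy above the reactant at its lowest located minimum at ωB97M-V/def2-TZVP//B3LYP-D3(BJ)/def2-SVP in the gas phase. Enthalpy comes next, with a 30.0 kcal/mol barrier in enthalpy above the reactant at its lowest located minimum at ωB97M-V/def2-TZVP//B3LYP-D3(BJ)/def2-SVP in the gas phase.

The free energy of activation is the free-energy difference between the saddle point and the reactant, the quantity that enters the rate of the step.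

The harmonic treatment yields a 30.7 kcal/mol barrier in free energy (harmonic, 1 atm) above the reactant at its lowest located minimum at ωB97M-V/def2-TZVP//B3LYP-D3(BJ)/def2-SVP in the gas phase. Switching the standard state yields a 30.7 kcal/mol barrier in free energy (harmonic, 1 M) above the reactant at its lowest located minimum at ωB97M-V/def2-TZVP//B3LYP-D3(BJ)/def2-SVP in the gas phase. Low modes handled after Grimme give a 30.1 kcal/mol barrier in free energy (low modes after Grimme, 1 atm) above the reactant at its lowest located minimum at ωB97M-V/def2-TZVP//B3LYP-D3(BJ)/def2-SVP in the gas phase. With that treatment and the other standard state, the figure to carry forward is a 30.1 kcal/mol barrier in free energy (low modes after Grimme, 1 M) above the reactant at its lowest located minimum at ωB97M-V/def2-TZVP//B3LYP-D3(BJ)/def2-SVP in the gas phase.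

Now where the step leads. The path ends with a 4.6 kcal/mol reaction energy in electronic energy between the minima at the two ends of the path at ωB97M-V/def2-TZVP//B3LYP-D3(BJ)/def2-SVP in the gas phase. The geometry method shows a 5.7 kcal/mol reaction energy in electronic energy between the minima at the two ends of the path at B3LYP-D3(BJ)/def2-SVP in the gas phase. The separated molecules have a 4.9 kcal/mol reaction energy in electronic energy between the separate, relaxed molecules of the two sides at ωB97M-V/def2-TZVP//B3LYP-D3(BJ)/def2-SVP in the gas phase.

The blind forecast of 3.0 kcal/mol for the reaction energy in electronic energy between the separate, relaxed molecules of the two sides at ωB97M-V/def2-TZVP//B3LYP-D3(BJ)/def2-SVP in the gas phase was 1.9 kcal/mol too low, which counts as a hit.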